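To get from left to right in `C[C@@H:4](C1OCCO1)[C:7](=O)[CH:6]=[N+:3]=[N-:8]>>C[C@@H:4](C1OCCO1)[CH:6]=[C:7]=O.[N:3]#[N:8]`, C4-C6 has to be made, while C4-C7 and C6-N3 have to be broken. As drawn, from left to right, this step is a Wolff rearrangement. The starting molecule, `C[C@H:4]([C:7](=O)[CH:6]=[N+:3]=[N-:8])C1OCCO1`, is a diazo ketone. C7 is its carbonyl carbon, with an oxygen double-bonded to it. On one side C7 is joined to C6, a carbon that carries one hydrogen and the diazo group, in which N3 stands on C6 and N8 at the end of the chain, with a positive formal charge on N3 and a negative one on N8. On the other side C7 is joined to C4, a carbon that carries one hydrogen, a methyl group and a five-membered acetal ring with two oxygens. The new molecule `C[C@H:4]([CH:6]=[C:7]=O)C1OCCO1` is a ketene: C4 now bears C6 in place of C7, C7-C6 rises to a double bond, and C7 bears its oxygen and C6 alone. The atoms N3 and N8 leave as dinitrogen, `N#N`, with N3-N8 rising from a double to a triple bond. Geometries from B3LYP-D3(BJ)/def2-SVP; on them electronic energies in the gas phase, barriers from the reactant at its lowest located minimum. 43.2 kcal/mol at B3LYP-D3(BJ)/def2-SVP, 36.8 kcal/mol at B3LYP-D3(BJ)/def2-TZVP: this step's barrier moves by -6.4 kcal/mol between the two. Its class, 107 steps computed alike, has a median of -5.7 kcal/mol for that change, with eight of ten from -6.2 kcal/mol to -4.9 kcal/mol: this step lies under the lower end of that span. A next step of this class computed alike: its barrier at B3LYP-D3(BJ)/def2-SVP plus the class's median, give or take 0.8 kcal/mol, is what to expect at B3LYP-D3(BJ)/def2-TZVP: it held in eight of ten or more of these steps. With nothing added this step's barriers at B3LYP-D3(BJ)/def2-SVP and at B3LYP-D3(BJ)/def2-TZVP lie 6.4 kcal/mol apart; adding the median gives 37.5 kcal/mol and leaves 0.7 kcal/mol: within the allowance; that allowance is the span's longer side from the median: a step can lie beyond the end nearer the median and within the allowance. This step is one of the 107 steps counted.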